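On seeing `CC(=O)/[CH:2]=[N+:3](\C)[CH2-:1].O=[N+]([O-])[CH:5]=[CH2:8]>>CC(=O)[C@@H:2]1[N:3](C)[CH2:1][C@H:5]([N+](=O)[O-])[CH2:8]1`, the forecaster thought of a single concerted but uneven ring closure. The step drawn here, read from left to right, is a 1,3-dipolar cycloaddition of an azomethine ylide to an alkene. Partner A is `[CH2-:1]/[N+:3](C)=[CH:2]/C(C)=O`, which bears C1, C2 and N3, and partner B is `[CH2:8]=[CH:5][N+](=O)[O-]`, which bears C5 and C8.

What can be read straight off the drawing? In partner A, C2 carries the acetyl group, C1 is a methylene end with a formal negative charge, and N3 stands between them with its methyl group and a formal positive charge. In partner B, the nitro group stands on C5 and C8 is the methylene end. Two bonds form, C2-C8 and C1-C5, and both C8-C5 and C2-N3 drop to single bonds. The product holds a five-membered ring with one nitrogen atom in it.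

Three questions remain open to a reader of the structures. How long are the new bonds at the saddle point, how high does that saddle point stand, and how far along the path does it lie?

Take the lengths. The forecaster reasoned that partner A would carry its negative character mainly on C1, which is probably mistaken, since the acetyl group stabilises that charge on C2 and the carbonyl oxygen. It argued, probably also mistakenly, that the acetyl group should make C2 the weaker donor, whereas the acyl-bearing carbon is usually the nucleophilic end of such an ylide. On partner B, the nitro group should make C8 the strongly electrophilic site, and C5 should be where negative charge collects during attack. The forecaster concluded that C2-C8 should be well advanced at the transition state. C1-C5 was expected to stay long, because, on the probably mistaken premise of a negative C1, it would join two centres that each develop charge of the same sign.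

For the height, the forecaster judged partner A very reactive and partner B a strong acceptor. It reasoned that the free energy barrier would then be set mainly by the entropy lost in bringing two molecules together. For the position, the forecaster expected a strongly exergonic step with long forming bonds and little pyramidalization, and it concluded that the transition state should be early.

Now the calculation. Does the step come apart into stages? The path has a single stage. The transition state is endo, with the acetyl carbonyl group s-cis to the reacting C2-N3 double bond.

What has to be known next is the distance across each forming pair at that saddle point. The optimised structure has C2-C8 measuring 2.27 Å at the transition state. The forecast of 2.15 Å for C2-C8 turned out 0.12 Å too short, which counts as a hit. Across the other pair the saddle point shows C1-C5 measuring 2.50 Å. The forecast of 2.60 Å for C1-C5 turned out 0.10 Å too long, which counts as a hit. For scale, the new ring carries C2-C8 measuring 1.56 Å at the product end of the path and C1-C5 measuring 1.56 Å.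

That leaves the energies, and they need a convention stated once: unless the sentence names something else, read every energy as free energy (low modes after Grimme, 1 atm) at ωB97M-V/def2-TZVP on geometries from B3LYP-D3(BJ)/def2-SVP in the gas phase and every barrier as measured from the separated molecules. How much free energy lies between the two sides of the step? The step carries a reaction energy of -45.9 kcal/mol in free energy (low modes after Grimme, 1 atm) between the separate, relaxed molecules of the two sides at ωB97M-V/def2-TZVP//B3LYP-D3(BJ)/def2-SVP in the gas phase.

How high is the saddle point, and how much does the answer depend on the method? The barrier in free energy (low modes after Grimme, 1 atm) above the separated molecules in the gas phase, always with the saddle point and the minima on both sides as optimised at B3LYP-D3(BJ)/def2-SVP, comes to 5.6 kcal/mol at B3LYP-D3(BJ)/def2-SVP, 14.3 kcal/mol at B3LYP/6-31G(d), 4.5 kcal/mol at PBE0-D3(BJ)/def2-SVP, 11.0 kcal/mol at ωB97X-D/def2-TZVP and 9.6 kcal/mol at ωB97M-V/def2-TZVP. The blind forecast of 19.0 kcal/mol for the barrier in free energy (low modes after Grimme, 1 atm) above the separated molecules at ωB97M-V/def2-TZVP//B3LYP-D3(BJ)/def2-SVP in the gas phase turned out 9.4 kcal/mol too high.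

What is the climb made of? Each partner has to be distorted into its saddle-point shape, and that has a price. The electronic distortion energy of partner B at B3LYP-D3(BJ)/def2-SVP in the gas phase, 5.7 kcal/mol, is smaller than that of partner A, 7.2 kcal/mol. Against those two costs stands an electronic interaction energy of -22.0 kcal/mol between the two distorted partners at the transition state at B3LYP-D3(BJ)/def2-SVP in the gas phase.

Does charge pass between the partners, and how far have the bonds come? Both questions need their definitions: the charges are IAO charges and the bond orders are of Wiberg's kind, in the IAO basis, at B3LYP-D3(BJ)/def2-SVP. Partner A has given up 0.25 e of charge at the transition state, and partner B has taken up 0.25 e of charge at the transition state. The saddle point has C2-C8 with a bond order of 0.33 at the transition state and C1-C5 with a bond order of 0.20. The bonds already present in the partners come with C8-C5 with a bond order of 1.55 and C1-N3 with a bond order of 1.46. Over the whole path, C2-C8 has made 27% of its change in bond order, and C1-C5 has made 16% of its change in bond order. The two forming bonds have made 22% of their change in bond order on average. Where, then, does the saddle point lie along the path? The blind forecast that the transition state would be early holds: the transition state is early.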